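A: Here is the step as drawn: `O(C)c1c(c2[C@@:9]([O:7][C:3](=[O:8])C)([C@H](C)OC(c2c(O)c1)=O)[CH3:4])C>>COc1c(C)c2c(C(=O)O[C@H]([C:9]2=[CH2:4])C)c(O)c1.[C:3]([OH:8])(=[O:7])C`.

B: What comes to mind from those structures alone?

A: The forecaster thought of one concerted step through a cyclic transition state. It pictured carbon-oxygen cleavage running in front of proton transfer. It expected cationic character on C9 and anionic character on the acetate.

B: Remind me what surrounds C9.

A: C9 bears the methyl carbon C4 and the acetate oxygen O7, and it is bonded to a carbon of the benzene ring. O7 is joined to C3, and C3 carries the carbonyl oxygen O8. In the products, C9-C4 and O7-C3 are double bonds, C3-O8 is a single bond and O8 carries the former H4.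

B: What would that mean for the barrier?

A: The forecaster reasoned that a tertiary benzylic C9 should ionize more easily than a simple tertiary acetate.

B: What would limit that gain?

A: The forecaster reasoned that the methoxy and hydroxyl groups sat meta to the ring carbon bearing C9. It concluded that they could give nothing directly to the cation. It thought the lactone carbonyl group and the lactone oxygen should work against positive charge on C9. It assumed that charge separation would get no help in the gas phase. It judged that these effects would largely offset the benzylic gain. The forecaster concluded that the barrier should sit only slightly below that of an ordinary tertiary acetate.

B: What geometry would go with that?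

A: The forecaster pictured an ion-pair-like transition state with C9-O7 greatly stretched. It expected H4 to sit roughly between C4 and O8, slightly nearer C4.

B: Now the calculation.

A: This is a loss of acetic acid from an acetate. Behind energies and coordinates stands a neural network potential named OrbMol v2. The potential imitates ωB97M-V in def2-TZVPD. A small network trained on like steps at the potential's target DFT level corrected each electronic energy. The measure is gas-phase free energy (298 K and 1 atm, low modes after Grimme), from the minimum at the start of the path.

B: How high is it?

A: The calculation arrives at a barrier of 38.5 kcal/mol, and the blind forecast of 36.0 kcal/mol for the barrier came out 2.5 kcal/mol too low. The path was followed from one initial conformer.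

B: And the overall energy of the step?

A: The step also carries an energy change of 3.7 kcal/mol from the first minimum to the last, with the products together as one complex.

B: How far have the bonds changed at the transition state?

A: The bond orders are Wiberg values, from GFN2-xTB. The saddle point shows a bond order of 0.25 for C9-O7 at the saddle point, a bond order of 0.32 for O8-H4 and a bond order of 0.50 for C4-H4. Next come a bond order of 1.41 for C3-O8, a bond order of 1.49 for O7-C3 and a bond order of 1.36 for C9-C4.

B: Now the carbon-oxygen bond that breaks.

A: The computed structures give C9-O7 measuring 1.45 Å in the path's first minimum. Beside it stands C9-O7 measuring 2.10 Å at the saddle point, and the guess of 2.30 Å for C9-O7 proved 0.20 Å too long.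

B: And the hydrogen?

A: On the carbon side there is C4-H4 measuring 1.08 Å at the start of the path, next to C4-H4 measuring 1.28 Å at the saddle. On the oxygen side, the acid has an O8-H4 length of 0.98 Å at the path's end. Beside that stands O8-H4 measuring 1.36 Å in the transition structure, and the guess of 1.33 Å for O8-H4 came out 0.03 Å too short. Thermal terms were taken from the potential without the correction.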